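`O=[c:2]1[nH][c:7](CO)[cH:1][o:3]1`

Two bonds carry this step: C2-C7 forms and C2-O3 breaks. The reactant `O=[c:2]1[nH][c:7](CO)[cH:1][o:3]1` is a five-membered ring in which the carbonyl carbon C2 is bonded to the ring nitrogen and to the ring oxygen O3; O3 is bonded to C1, C1 to C7, and C7 carries the hydroxymethyl group and the nitrogen. In the product `O=[C:2]1N[C:7]1(CO)[CH:1]=[O:3]` the carbonyl carbon C2 has left O3 and is attached to C7, so a three-membered ring of C2, nitrogen and C7 results. The drawn structures show two further changes. C1-O3 rises to a double bond, which turns C1 into the carbon of an aldehyde group. C7-C1 drops to a single bond, and C7 ends with four single bonds, to C2, to nitrogen, to C1 and to the hydroxymethyl carbon. At the saddle point the reacting atoms C2, O3, C1 and C7 form a ring of four atoms: C2 passes from one end of the O3, C1, C7 chain to the other.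

The saddle point and the minima on both sides of it were optimised at B3LYP-D3(BJ)/def2-SVP in the gas phase. Every other level enters as a single point on those geometries. How high is the barrier of this ring contraction, and by how much does the number move when the level is changed? What does the reaction energy between the two minima come to at each level? For the energies, barriers are counted from the minimum at the reactant end of the path; unless something else is named they are given in electronic energy, in the gas phase, at B3LYP-D3(BJ)/def2-SVP.

The shifts are taken from the level of the geometries outward, beginning with the level that keeps the basis set. In the calculation, going from B3LYP-D3(BJ)/def2-SVP to B3LYP/def2-SVP//B3LYP-D3(BJ)/def2-SVP, in electronic energy in the gas phase, moves the barrier, counted from the minimum at the reactant end of the path, by 0.5 kcal/mol, which counts as about the same. The next level changes both parts of the name: going from B3LYP-D3(BJ)/def2-SVP to M06-2X/def2-TZVP//B3LYP-D3(BJ)/def2-SVP, in electronic energy in the gas phase, raises the barrier, counted from the minimum at the reactant end of the path, by 2.6 kcal/mol. For the remaining level, going from B3LYP-D3(BJ)/def2-SVP to ωB97M-V/def2-TZVP//B3LYP-D3(BJ)/def2-SVP, in electronic energy in the gas phase, raises the barrier, counted from the minimum at the reactant end of the path, by 1.1 kcal/mol.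

The barriers themselves come in the same order: on the geometries optimised at B3LYP-D3(BJ)/def2-SVP, the saddle point's and those of the minima on both sides, the barrier in electronic energy above the minimum at the reactant end of the path in the gas phase comes to 61.4 kcal/mol at B3LYP-D3(BJ)/def2-SVP, 61.9 kcal/mol at B3LYP/def2-SVP, 64.0 kcal/mol at M06-2X/def2-TZVP and 62.5 kcal/mol at ωB97M-V/def2-TZVP.

The reaction energies are read between the minima at the two ends of the path, level by level. The optimised structures yield a reaction energy of 40.5 kcal/mol in electronic energy between the minima at the two ends of the path at B3LYP-D3(BJ)/def2-SVP in the gas phase. The first single point has a reaction energy of 40.9 kcal/mol in electronic energy between the minima at the two ends of the path at B3LYP/def2-SVP//B3LYP-D3(BJ)/def2-SVP in the gas phase. Next stands a reaction energy of 40.9 kcal/mol in electronic energy between the minima at the two ends of the path at M06-2X/def2-TZVP//B3LYP-D3(BJ)/def2-SVP in the gas phase. The series closes with a reaction energy of 40.7 kcal/mol in electronic energy between the minima at the two ends of the path at ωB97M-V/def2-TZVP//B3LYP-D3(BJ)/def2-SVP in the gas phase.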